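Two bonds have to break in `COC(OC)[C:8]1=[CH:3][C@@H:7](C)[N:1]=[N:4][CH2:6]1>>COC(OC)[C:8](/[CH:3]=[CH:7]\C)=[CH2:6].[N:1]#[N:4]`, C7-N1 and C6-N4, while the other four bonds of the ring stay in place and change their order.

The step drawn here, read from left to right, is a retro-Diels-Alder loss of dinitrogen from a 3,6-dihydropyridazine to a diene.

The reactant, `COC(OC)[C:8]1=[CH:3][C@@H:7](C)[N:1]=[N:4][CH2:6]1`, is a six-membered ring of four carbon atoms and two nitrogen atoms. Going round it, N1 is joined to C7, C7 to C3, C3 to C8, C8 to C6, C6 to N4, and N4 back to N1. Two double bonds are drawn in this ring, C3-C8 and N4-N1, and they stand opposite each other. One ring carbon separates them on each side: C7 on the one side and C6 on the other. The two bonds that break are the links from these two carbon atoms to the nitrogen pair.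

Once C7-N1 and C6-N4 are gone, N1 and N4 leave as `[N:1]#[N:4]`, and N4-N1 rises to a triple bond. The four carbon atoms remain as an open chain in `[CH2:6]=[C:8](/[CH:3]=[CH:7]\C)C(OC)OC`, running C7, C3, C8, C6. In that chain, C7-C3 rises to a double bond and C8-C6 rises to a double bond, while C3-C8 drops to a single bond. Each of the six ring bonds therefore changes in this one step, and no link forms between atoms that were apart in the reactant.

The reacting atoms carry different groups. C7 bears a methyl group and one hydrogen and is drawn as a stereocentre. C6 is a methylene carbon with two hydrogens and carries no other group. The two carbon atoms that part from nitrogen are thus a substituted one and an unsubstituted one. C3 bears one hydrogen. C8 bears the dimethoxymethyl group, a carbon with two methoxy groups and one hydrogen, and C8 stands directly next to C6 and two bonds from C7. N1 and N4 carry nothing beyond each other and their ring neighbours. In the drawn diene, C6 is a methylene end, C7 is the end that holds the methyl group, and the dimethoxymethyl group sits on the inner carbon C8. Across the C7-C3 double bond, the methyl group and C8 are drawn cis.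

Energies are electronic, at B3LYP-D3(BJ)/def2-SVP in the gas phase, counted from the minimum at the reactant end of the path; how far a bond has come means the share made of its change in Wiberg bond order between the path's two ends.

12.7 kcal/mol up to the saddle point, -31.5 kcal/mol from end to end of the path.

The saddle point has C7-N1 at 1.86 Å (bond order 0.55) and C6-N4 at 1.84 Å (bond order 0.58).

On the mean the two breaking bonds have come 41% of their way at the saddle point; the 274 steps of its class computed alike show a median of 38%, eight of ten between 35% and 41%: this step lies at the upper edge of that span, within a point of its end.

Halved at the median of their reaction energies, -31.5 kcal/mol, these steps show a median of 38% at the saddle points of the more downhill half and of 39% in the other half: within a point of each other: in this class the two halves do not part; this step is of the more downhill half.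

Beside two other classes computed alike, from the most downhill on, each with its median reaction energy and the median of how far the bonds have come at its saddle points: this step's own class, 274 steps: -31.5 kcal/mol, 38%; 174 steps of the kind a 6 pi electrocyclic ring closure: -22.7 kcal/mol, 40%; 152 steps of the kind a [1,5]-sigmatropic shift of a silyl group around a cyclopentadiene ring: +1.4 kcal/mol, 51%.

On a next step of this step's class allow for 3 points to either side of the class's median: eight of ten or more of its steps lie within that.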